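The alkene `C/[CH:2]=[CH:1]/C=O` carries a methyl group on C2 and an aldehyde group on C1. The nitrile ylide `C[C:8]#[N+:5][CH2-:3]` has a methyl group on C8 at one end and a methylene end at C3, which is drawn with the formal negative charge, while N5 in the middle is drawn with the formal positive charge and a triple bond to C8. On the product side stands a single molecule, `C[C:8]1=[N:5][CH2:3][C@@H:1](C=O)[C@@H:2]1C`, a five-membered ring holding one nitrogen atom. As drawn, from left to right, this step is a 1,3-dipolar cycloaddition of a nitrile ylide to an alkene. Two bonds form: C8-C2 joins the ylide carbon bearing its methyl group to the alkene carbon bearing the other methyl group, and C3-C1 joins the methylene end to the alkene carbon bearing the aldehyde group. C2-C1 drops to a single bond. The triple bond of the ylide appears as a double bond in the ring, and the product is drawn with no formal charges. C1 and C2 are drawn as stereocentres on the product side. In this class two molecules become one; energies, geometries and harmonic frequencies alike come from B3LYP-D3(BJ)/def2-SVP, gas phase; the two reaction energies told here are taken between the separate, relaxed molecules of the two sides, as the product side's energy less the reactant side's. In electronic energy the reaction energy is -66.7 kcal/mol, with zero-point energy -60.8 kcal/mol: this step's correction comes to +5.9 kcal/mol. The correction is a change in zero-point energy, the energy that every vibration keeps even at absolute zero: two molecules end as one, so free motion has turned into further vibrations, and the product side holds more zero-point energy. Over all 22,029 computed steps in which two molecules become one, whatever their class, none larger than 28 non-hydrogen atoms, the correction has a median of +4.5 kcal/mol, and four in five lie between +3.4 kcal/mol and +5.6 kcal/mol; for a step whose class is not counted, that gives: electronic reaction energy plus 4.5 kcal/mol, margin 1.1 kcal/mol. That count is mostly of cycloadditions, though, and a whole class of any kind can lie outside its margin. The 262 steps counted for this class have their median correction at +6.1 kcal/mol, and four in five of the corrections lie between +5.6 kcal/mol and +6.6 kcal/mol; this step lies inside that range. The reaction energy with zero-point energy of a further step of this class is estimated by its electronic reaction energy plus 6.1 kcal/mol, the margin being 0.5 kcal/mol (how far that range reaches from its median); what the margin covers is the correction's spread, not the error of a reaction energy. Worked on this step, the rule by the count of molecules gives -62.2 kcal/mol; computed: -60.8 kcal/mol; 1.4 kcal/mol apart, outside the count's margin of 1.1 kcal/mol. The class's rule yields -66.7 kcal/mol plus 6.1 kcal/mol, that is -60.6 kcal/mol, and leaves 0.2 kcal/mol to the computed -60.8 kcal/mol: inside the class's margin of 0.5 kcal/mol; on this step the class's rule is the closer of the two. B3LYP-D3(BJ)/def2-SVP puts this step's electronic reaction energy too high: on the same geometries ωB97M-V/def2-TZVP gives -73.9 kcal/mol.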